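`[Pd+:5](<-[OH:4][B-:3](O)(O)[c:1]1ccc(F)cc1)([c:2]1ccccc1C#Cc1ccc(cc1)N(C)C)<-[P:6](C(C)(C)C)(c1c(cccc1)-c1ccccc1)C(C)(C)C`

Next to the metal sit P6, C2 of the alkynyl aryl ring and the hydroxyl oxygen O4, and from them we can reach your question: what does it cost to carry the fluorophenyl ring across to palladium? Here is the step: `[Pd+:5](<-[OH:4][B-:3](O)(O)[c:1]1ccc(F)cc1)([c:2]1ccccc1C#Cc1ccc(cc1)N(C)C)<-[P:6](C(C)(C)C)(c1c(cccc1)-c1ccccc1)C(C)(C)C>>[Pd:5]([c:1]1ccc(F)cc1)([c:2]1c(cccc1)C#Cc1ccc(N(C)C)cc1)(<-[P:6](c1ccccc1-c1ccccc1)(C(C)(C)C)C(C)(C)C)<-[OH:4][B:3](O)O`. The phosphine is biphenylyl di-tert-butylphosphine, bound through P6. The ring holding C2 bears an alkyne at its ortho position, and that alkyne ends in a ring with a para dimethylamino group. Behind O4 lies B3, which also holds hydroxyl groups and C1 of the fluorophenyl ring. At the start C1 is bound to B3 and already reaches the fourth site on Pd5. Pd5, O4, B3 and C1 outline a four-membered ring. As drawn, the step is a transmetalation from a bound boronate. Only the fluorophenyl ring changes partners between the two drawn forms. This is a single step of the cycle, from a complex treated as formed. The figures for it come from a computed path. The neural network potential OrbMol v2 gave the coordinates and energies. Hear first what a forecaster made of the drawing alone, with no figures in hand.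

The forecaster saw a neutral zwitterion, a cationic palladium holding a tetrahedral boronate through O4, with C1 already leaning onto Pd5 opposite P6, and reasoned that much of the reorganisation was done before the saddle point. With the bridge through O4 intact, the step looked like an aryl slide from B3 to Pd5 through a compact ring. The para fluorine was judged to take a little from the nucleophilicity of C1, while the anionic boron stayed a strongly activated donor. The bulky phosphine crowded the site, the forecaster noted, yet it also favoured an electrophilic metal, and the alkynyl aryl on C2 was set aside as a spectator; together these pointed to a modest barrier. At the saddle point the forecaster pictured Pd5-C1 as almost formed and C1-B3 as clearly stretched. Losing the charge separation, gaining a full bond between palladium and carbon and freeing planar boric acid, still weakly held through O4, were counted as strong gains in the gas phase. Against them stood the aryl opposite the phosphine and a weakened oxygen donor, and the forecaster still called the net change clearly downhill.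

Here is what the calculation found. The bond Pd5-C1 is completed, and C1-B3 is lost. Around Pd5, C1 faces P6 and O4 faces C2 in the transition state. Pd5-C1 stands at 2.15 Å at the saddle point, against 2.34 Å at the start and 2.02 Å at the end. The guess for the forming bond at the transition state, 2.22 Å, lay 0.07 Å too long. At the start C1-B3 is 1.65 Å, at the saddle point 1.99 Å. On the breaking bond at the transition state the forecaster gave 1.90 Å, which is 0.09 Å too short. B3-O4 stands at 1.46 Å in the transition state, against 1.54 Å at the start and 1.39 Å at the end. The sum of the three oxygen-boron-oxygen angles at B3 is 330° at the start, 341° at the transition state and 360° at the end. At the start Pd5-O4 is 2.13 Å, at the saddle point 2.16 Å. Pd5-C2 is 1.98 Å at the start, 1.99 Å at the saddle point and 1.98 Å at the end. The potential aims to copy ωB97M-V with def2-TZVPD. Now for the cost you asked about. The scale is gas-phase electronic energy, from the starting form, where nothing else is named. The path climbs to a saddle point 12.5 kcal/mol above the start in electronic energy. A single starting conformer underlies the barrier. The forecast of 9.0 kcal/mol for the barrier in electronic energy proved 3.5 kcal/mol too low. The same saddle point carries a free energy barrier of 11.4 kcal/mol at 298 K (low modes after Grimme). The second minimum sits 1.5 kcal/mol below the first in electronic energy. The guess for end minus start in electronic energy, -14.0 kcal/mol, turned out 12.5 kcal/mol too low. The free energy of the step at 298 K comes to -3.9 kcal/mol.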